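On seeing `CC1=C(C(=O)OC(C)C)[C@H:9](c2ccco2)n2ccnc2N1.O=C1c2ccccc2C(=O)[N:6]1[O:1]>>CC1=C(C(=O)OC(C)C)[C:9](c2ccco2)n2ccnc2N1.O=C1c2ccccc2C(=O)[N:6]1[OH:1]`, the first thought goes to the ring carbon C9, which carries H9. As drawn, the step is a hydrogen atom transfer to the phthalimide N-oxyl radical.

How good a hydrogen donor is C9? The forecaster judged it an unusually good one. It reasoned that the furan ring should take up spin density and that the lone pair of the adjacent ring nitrogen should stabilise the radical. The forecaster expected the neighbouring double bond to spread the radical onto the ester group (a mistake, since the ester sits on the middle carbon of the allyl unit and the radical spreads to the far carbon instead), with further help from the amino nitrogen at the far end. The forecaster concluded that the bond from C9 to H9 should be weak, while the oxygen-hydrogen bond of the hydroxy imide should be fairly strong.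

How high should the barrier be? The forecaster reasoned that the two carbonyl groups should make the oxyl radical electrophilic. It expected partial charge transfer from the electron-rich ring system to lower the barrier. Some reorganisation cost should remain as the radical develops. Zero-point loss in the stretching mode was thought to trim the barrier further.

How far should the two bonds to H9 have changed at the transition state? The forecaster expected a clearly exergonic step and therefore an early transition state. It pictured the hydrogen closer to C9 than to O1. It expected the bond from C9 to H9 to be stretched only moderately.

Now the height. Behind both energies and geometries stands OrbMol v2, a neural network potential. The potential imitates ωB97M-V/def2-TZVPD. A small network taught on like steps at the potential's target DFT level adjusted the electronic energies and left the geometries unchanged. For all that comes next, barriers count from the complex of both partners, as gas-phase free energy (298 K and 1 atm, low modes after Grimme). This hydrogen transfer comes with a 13.1 kcal/mol barrier. The blind guess of 6.5 kcal/mol for the barrier lies 6.6 kcal/mol under the calculated value. Only one starting arrangement and conformer of the partners was followed.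

What does the step yield overall? For the step as a whole the calculation finds a -6.6 kcal/mol reaction energy between the path's two minima, with the products together as one complex.

What of the bond between nitrogen and oxygen in the oxyl? The optimised structures show N6-O1 at 1.25 Å at the reactant end, N6-O1 measuring 1.32 Å at the saddle point and N6-O1 measuring 1.36 Å at the end of the path.

The bond that breaks is the next question. The substrate has C9-H9 of length 1.09 Å at the path's reactant end, and the saddle point has C9-H9 at 1.26 Å in the transition state. The forecast of 1.24 Å for C9-H9 is 0.02 Å shorter than the calculated value.

The new bond to oxygen remains. The product has H9-O1 of length 0.98 Å in the path's last minimum, and the saddle point has H9-O1 at 1.31 Å at the saddle point. The guess of 1.33 Å for H9-O1 is 0.02 Å longer than the calculated value. A hydrogen bond that is not drawn joins the former H9 to an ester oxygen at the end. The correction enters the electronic energy only, and the thermal terms are the potential's own.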